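A forecaster looking at `C/[N:7]=[N+:9](\C)[N-:6]C(=O)C(F)(F)F.C[C:5]#[CH:3]>>C[N:7]1[N:9](C)[N:6](C(=O)C(F)(F)F)[CH:3]=[C:5]1C` would see a chain of three nitrogen atoms meeting a carbon-carbon triple bond. As drawn, from left to right, this step is a 1,3-dipolar cycloaddition of an azimine to an alkyne. Partner A is `C/[N:7]=[N+:9](\C)[N-:6]C(=O)C(F)(F)F`, which bears N6, N7 and N9, and partner B is `[CH:3]#[C:5]C`, which bears C3 and C5. In partner A, N7 carries a methyl group and is drawn with a double bond to N9. N9 is the central atom, carries the second methyl group and bears the formal positive charge. N6 bears the formal negative charge and the trifluoroacetyl group. In partner B, C3 is the terminal carbon with its hydrogen, and C5 carries the methyl group. The drawn product is a five-membered ring of three nitrogens and two carbons. Two bonds form, N7-C5 and N6-C3. N7-N9 drops to a single bond, and the triple bond C5-C3 becomes the double bond of the ring.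

The forecaster reasoned that the trifluoroacetyl group would draw the negative charge of N6 into the carbonyl. The forecaster therefore took N6 for the electrophilic end of partner A and N7 for the nucleophilic end, which is probably mistaken: the anionic N6 is more likely the nucleophilic end, and N7 the electrophilic one. The forecaster argued that partner B would bring no strong activation of its own. The methyl group on C5 should raise the donor orbital of partner B and should put its largest coefficient on C3. The forecaster inferred that N6 with C3 and N7 with C5 would be the matched pairing. N6-C3 was expected to be the shorter forming bond at the transition state, because the supposed electrophilic end should there meet the largest coefficient at a carbon with no substituent. N7-C5 was expected to be the longer one, because it would join two atoms that each carry a methyl group. The forecaster judged that the orbital interaction would be modest in both directions and that the dipole would be stabilised. The forecaster concluded that the barrier would be the one an alkyne should face against such a stabilised dipole. The forecaster pictured a strongly exothermic ring closure with a recovery of amide-like conjugation. The forecaster inferred that the transition state should be early, with the partners still apart and with only slight bending of either.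

The optimised structure of the transition state shows a single imaginary frequency of 382i cm-1. In that structure the reacting atoms stand with N7-C5 at 2.15 Å at the transition state. The forecast of 2.35 Å for N7-C5 was 0.20 Å too long. The new bond at the terminal carbon comes out with N6-C3 at 2.16 Å. The forecast of 2.15 Å for N6-C3 was 0.01 Å too short, which counts as a hit. N7-C5 at the transition state, 2.15 Å, and N6-C3, 2.16 Å, are about the same. In the closed ring the path ends with N7-C5 at 1.40 Å at the product end of the path and N6-C3 at 1.43 Å. The motion across the saddle point involves both new bonds: of the stretching of the two forming bonds in the imaginary mode, N7-C5 makes up 57%, and of the stretching of the two forming bonds in the imaginary mode, N6-C3 makes up 43%.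

By bond order is meant the Wiberg bond order in the IAO basis, at B3LYP-D3(BJ)/def2-SVP. The two new bonds have a bond order of 0.35 for N7-C5 at the transition state and a bond order of 0.31 for N6-C3. The drawn double and triple bonds appear there with a bond order of 1.35 for N7-N9 and a bond order of 2.45 for C5-C3. Counted between the two ends of the path, on average the two forming bonds stand at 31% of their change in bond order. The blind forecast that the transition state would be early holds: this is an early transition state.

The separate partners have frontier orbitals to compare. Partner A has the HOMO of partner A at -6.9 eV at B3LYP-D3(BJ)/def2-SVP and the LUMO of partner A at -2.5 eV at B3LYP-D3(BJ)/def2-SVP. Partner B has the HOMO of partner B at -7.3 eV at B3LYP-D3(BJ)/def2-SVP and the LUMO of partner B at 1.3 eV at B3LYP-D3(BJ)/def2-SVP. The gap from the HOMO of partner B to the LUMO of partner A at B3LYP-D3(BJ)/def2-SVP, 4.8 eV, is smaller than the gap from the HOMO of partner A to the LUMO of partner B at B3LYP-D3(BJ)/def2-SVP, 8.2 eV.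

For the energetics, energies are given in electronic energy at ωB97M-V/def2-TZVP//B3LYP-D3(BJ)/def2-SVP in the gas phase, unless something else is named, and a barrier is counted from the separated molecules. Reaching the saddle point costs each partner a change of shape, and the electronic distortion energy of partner A at B3LYP-D3(BJ)/def2-SVP in the gas phase, 11.8 kcal/mol, and that of partner B, 11.3 kcal/mol, are about the same. Against these costs stands an electronic interaction energy of -14.9 kcal/mol between the two distorted partners at the transition state at B3LYP-D3(BJ)/def2-SVP in the gas phase. Across the whole step the calculation finds a reaction energy of -59.7 kcal/mol in electronic energy between the separate, relaxed molecules of the two sides at ωB97M-V/def2-TZVP//B3LYP-D3(BJ)/def2-SVP in the gas phase. For the climb to the saddle point, the barrier in electronic energy above the separated molecules in the gas phase, always with the saddle point and the minima on both sides as optimised at B3LYP-D3(BJ)/def2-SVP, comes to 8.3 kcal/mol at B3LYP-D3(BJ)/def2-SVP, 10.6 kcal/mol at M06-2X/6-31G(d), 12.0 kcal/mol at PBE0-D3(BJ)/def2-TZVP, 14.7 kcal/mol at ωB97X-D/6-311+G(d,p) and 14.6 kcal/mol at ωB97M-V/def2-TZVP. The blind forecast of 19.0 kcal/mol for the barrier in electronic energy above the separated molecules at ωB97M-V/def2-TZVP//B3LYP-D3(BJ)/def2-SVP in the gas phase was 4.4 kcal/mol too high.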